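The molecule `C/[N+:5]([CH2-:4])=[CH:1]\[C:7](C)=O` bears an acetyl group on C1 and a methyl group on N5, while C4 is a bare methylene end with the formal negative charge and N5 carries the formal positive charge. Its partner is an alkyne with one substituent, either the methoxy group in `[CH:9]#[C:8]OC` or the methylthio group in `[CH:9]#[C:8]SC`. In both members that group sits on C8 through its oxygen or sulfur atom, and C9 carries only a hydrogen. The reaction as drawn for the methoxy member is `C/[N+:5]([CH2-:4])=[CH:1]\[C:7](C)=O.CO[C:8]#[CH:9]>>CO[C:8]1=[CH:9][CH2:4][N:5](C)[C@@H:1]1[C:7](C)=O`. Two bonds form, C1-C8 and C4-C9. The product `CO[C:8]1=[CH:9][CH2:4][N:5](C)[C@@H:1]1[C:7](C)=O` is a five-membered ring that holds one nitrogen atom and one carbon-carbon double bond. The one change between the two members, oxygen for sulfur, stands directly on C8, an atom that gains a bond, and the rest of both structures is the same.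

The forecaster reasoned that the acetyl group would pull electron density from C1 and leave C4 as the nucleophilic end, which is probably mistaken, as the enolate-like C1 is the likelier nucleophilic end. It reasoned that the heteroatom would make C9 the electron-rich end of the alkyne and C8 the end able to accept charge. The forecaster thought that oxygen would donate strongly into the triple bond and make C8 reluctant to accept charge. It argued that sulfur would donate more weakly and would stabilise charge on C8 through its low-lying empty orbitals. The alkyne with sulfur was thought to offer a lower accepting orbital and a more compliant C8 to the supposedly nucleophilic C4, a mistaken pairing, since in the drawn reaction C8 bonds to C1 and C4 bonds to C9. The forecaster concluded that the methylthio member would reach its transition state more easily, and it guessed a size for the gap between the two barriers.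

Unless something else is named, barriers are counted from the separated molecules and given in electronic energy, in the gas phase, at ωB97M-V/def2-TZVP//B3LYP-D3(BJ)/def2-SVP. On the order of the two barriers: the blind forecast that the methylthio member would have the lower barrier holds: the barrier in electronic energy above the separated molecules at ωB97M-V/def2-TZVP//B3LYP-D3(BJ)/def2-SVP in the gas phase for the methoxy member, 3.5 kcal/mol, is higher than that for the methylthio member, 1.7 kcal/mol. The blind forecast of 2.0 kcal/mol for the gap by which the methylthio member would lie below the other, both barriers taken in electronic energy above the separated molecules at ωB97M-V/def2-TZVP//B3LYP-D3(BJ)/def2-SVP in the gas phase, came out 0.2 kcal/mol too large, which counts as a hit. Going from the methoxy group to the methylthio group on C8, the barrier in electronic energy above the separated molecules at ωB97M-V/def2-TZVP//B3LYP-D3(BJ)/def2-SVP in the gas phase of the methylthio member lies 1.8 kcal/mol below that of the methoxy member. For comparison, the barrier in electronic energy above the separated molecules at B3LYP-D3(BJ)/def2-SVP in the gas phase for the methylthio member, -2.0 kcal/mol, is lower than that for the methoxy member, 0.8 kcal/mol.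

The group stands on C8. The bond to ask about next is C1-C8. C1-C8 at the transition state of the methylthio member, 2.64 Å, is longer than that bond at the transition state of the methoxy member, 2.42 Å. Bond orders are Wiberg bond orders in the IAO basis, at B3LYP-D3(BJ)/def2-SVP. In these terms, the share of its change in bond order that C1-C8 has made at the transition state of the methylthio member, 15%, is smaller than that at the transition state of the methoxy member, 21%. The other new bond is C4-C9. C4-C9 at the transition state of the methylthio member, 2.28 Å, is shorter than that bond at the transition state of the methoxy member, 2.44 Å, and the share of its change in bond order that C4-C9 has made at the transition state of the methoxy member, 22%, and that at the transition state of the methylthio member, 25%, are about the same. Inside each structure the two distances can be set side by side. C1-C8 at the transition state of the methoxy member, 2.42 Å, and C4-C9, 2.44 Å, are about the same, and at the transition state of the methoxy member, C4-C9 and C1-C8 are about equally far along. C4-C9 at the transition state of the methylthio member, 2.28 Å, is shorter than C1-C8, 2.64 Å. The transition state is early in both members. At the end of the step, the reaction energy in electronic energy between the separate, relaxed molecules of the two sides at ωB97M-V/def2-TZVP//B3LYP-D3(BJ)/def2-SVP in the gas phase for the methylthio member, -76.9 kcal/mol, is higher than that for the methoxy member, -83.6 kcal/mol. Does the C1-C8 distance at the transition state go along with the barrier in this pair? In this pair the lower barrier in electronic energy above the separated molecules at ωB97M-V/def2-TZVP//B3LYP-D3(BJ)/def2-SVP in the gas phase goes with the longer C1-C8 distance at the transition state.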